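The step as drawn is `C[C:3](=[CH2:1])[CH2:4][S@:8](C)=[N:7]C(=O)c1ccccc1F>>C[C:3]([CH2:1][N:7](C(=O)c1ccccc1F)[S:8]C)=[CH2:4]`. Sulfur S8 bears a methyl group and is doubly bonded to N7, and N7 bears a benzoyl group with a fluorine on its ring. C4 is the methylene that ties the allyl chain to S8. C3, the middle carbon of that chain, bears a methyl group, and C1 at the far end is a bare methylene.

The step drawn here, read from left to right, is a [2,3] rearrangement of an allyl sulfilimine to an N-allyl sulfenamide.

Reading the drawing, C1-N7 forms and C4-S8 breaks, while C1-C3 and N7-S8 drop to single bonds and C3-C4 rises to a double bond.

From the structures one would expect a charge-separated reactant, with sulfur positive and nitrogen negative. That separation should help N7 attack C1, and it should also weaken C4-S8. The forecaster reasoned that the barrier would depend mainly on how easily the chain could fold to bring C1 over N7. The forecaster thought the fluorine would matter little. The forecaster argued that the product would shed the formal charges and gain a stronger carbon-nitrogen bond. That exchange should make the step clearly downhill.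

The setting, unless another is named: electronic energy, ωB97M-V/def2-TZVP//B3LYP-D3(BJ)/def2-SVP, the gas phase, with a barrier measured from the reactant at its lowest located minimum.

The calculation gives this step a 24.8 kcal/mol barrier above the reactant at its lowest located minimum, in electronic energy at ωB97M-V/def2-TZVP//B3LYP-D3(BJ)/def2-SVP in the gas phase. On the height of the climb, the blind forecast of 22.0 kcal/mol for the barrier in electronic energy above the reactant at its lowest located minimum at ωB97M-V/def2-TZVP//B3LYP-D3(BJ)/def2-SVP in the gas phase came out 2.8 kcal/mol too low.

Start the count at the other zero, and the same saddle point carries a 23.6 kcal/mol barrier above the minimum at the reactant end of the path, in electronic energy at ωB97M-V/def2-TZVP//B3LYP-D3(BJ)/def2-SVP in the gas phase.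

The next question is how much the choice of method moves the number for fixed structures. One set of structures, the saddle point and the minima on both sides as optimised at B3LYP-D3(BJ)/def2-SVP, gives a barrier in electronic energy above the reactant at its lowest located minimum in the gas phase of 13.5 kcal/mol at B3LYP-D3(BJ)/def2-SVP, 19.9 kcal/mol at M06-2X/6-31G(d), 21.6 kcal/mol at PBE0-D3(BJ)/def2-TZVP, 21.5 kcal/mol at ωB97X-D/6-311+G(d,p) and 24.8 kcal/mol at ωB97M-V/def2-TZVP. Take the shifts one at a time: going from B3LYP-D3(BJ)/def2-SVP to M06-2X/6-31G(d)//B3LYP-D3(BJ)/def2-SVP, in electronic energy in the gas phase, raises the barrier, counted from the reactant at its lowest located minimum, by 6.4 kcal/mol. Then, going from B3LYP-D3(BJ)/def2-SVP to PBE0-D3(BJ)/def2-TZVP//B3LYP-D3(BJ)/def2-SVP, in electronic energy in the gas phase, raises the barrier, counted from the reactant at its lowest located minimum, by 8.1 kcal/mol. In the same way, going from B3LYP-D3(BJ)/def2-SVP to ωB97X-D/6-311+G(d,p)//B3LYP-D3(BJ)/def2-SVP, in electronic energy in the gas phase, raises the barrier, counted from the reactant at its lowest located minimum, by 8.0 kcal/mol.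

That leaves the question of where the step ends up. The path ends with a reaction energy that comes to -17.8 kcal/mol between the minima at the two ends of the path, in electronic energy at ωB97M-V/def2-TZVP//B3LYP-D3(BJ)/def2-SVP in the gas phase. The same path has a reaction energy that comes to -24.7 kcal/mol between the minima at the two ends of the path, in electronic energy at B3LYP-D3(BJ)/def2-SVP in the gas phase. The overall step has a reaction energy that comes to -19.4 kcal/mol between the reactant and the product, each at its lowest located minimum, in electronic energy at ωB97M-V/def2-TZVP//B3LYP-D3(BJ)/def2-SVP in the gas phase. The blind forecast of -25.0 kcal/mol for the reaction energy in electronic energy between the reactant and the product, each at its lowest located minimum at ωB97M-V/def2-TZVP//B3LYP-D3(BJ)/def2-SVP in the gas phase came out 5.6 kcal/mol too low.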